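`COc1cc([C@H]2C[C@:1]2(CO)[C:5](=[O:4])[NH:7][c:6]2c(Cl)ccc[cH:3]2)cc(OC)c1OC`

The part that moves is the link between C5 and N7, at the centre of the amide that joins a cyclopropane ring to a chlorinated benzene ring. Here is the whole molecule: `COc1cc([C@H]2C[C@:1]2(CO)[C:5](=[O:4])[NH:7][c:6]2c(Cl)ccc[cH:3]2)cc(OC)c1OC`. The motion is a rotation about the bond from carbon to nitrogen in an N-aryl amide. Start and end share this drawing, with every bond kept, and only the shape differs. Take the carbonyl side first: C5 carries O4 and C1, and C1 is a cyclopropane carbon that also holds a hydroxymethyl group. The neighbouring ring carbon holds a trimethoxyphenyl group, which sits out at the far end of the molecule. Now the nitrogen side: N7 carries H7 and C6, and C6 belongs to the benzene ring. One carbon beside C6 bears the chlorine, and the other, C3, bears a hydrogen. A neural network potential named OrbMol v2 provided both energies and geometries.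

The drawing leaves several things open. Which group on N7 faces O4 at each end of the turn? How far does C5-N7 stretch on the way over, and does N7 stay flat or fold? Does C5-C1 take any part? Does the chlorinated ring sit still while the amide turns? And what does the crossing cost?

Begin with the groups around O4. The side of O4 is held by C6 at the start and by H7 at the end. The torsion O4-C5-N7-H7 runs from about -170° at the start to 55° in the transition structure and to about -5° at the end. The torsion angle O4-C5-N7-C6 passes from about -5° at the start to -75° at the saddle point and to about -150° at the end. At the saddle point both groups on N7 lean toward O4, one on each face of the carbonyl plane.

Now the turning bond and its nitrogen. C5-N7 goes from 1.37 Å through 1.45 Å at the transition state to 1.39 Å. The angle sum at N7 is 359° at the start, about 340° in the transition state and 351° at the end. The potential imitates ωB97M-V/def2-TZVPD. At the start C5-C1 is 1.50 Å, at the saddle point 1.49 Å, at the end 1.50 Å.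

Then the chlorinated ring. The group joined through N7-C6 turns as well. The departure from flat about N7-C6 is about 20° at the start, about 25° in the transition state and about 60° at the end.

Last come the energies. The zero is the starting minimum, in gas-phase electronic energy, save where noted. The climb reaches a saddle point 16.1 kcal/mol above the start in electronic energy. The same crossing carries a barrier of 16.2 kcal/mol in free energy at 298 K, low modes after Grimme. One starting conformer stands behind the barrier. The end lies 3.8 kcal/mol above the start in electronic energy. That leaves a barrier of 12.3 kcal/mol in electronic energy for the way back. The free energy of the step at 298 K comes to 4.6 kcal/mol. Only one of the two paths over the top was followed.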